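In this case the forecaster could see the drawn reaction, the bonds that change, the level, the medium and what was being asked. It could see nothing of the calculation itself: no energy, no length and no bond order. The reaction as drawn is `C[c:9]1[n:4][cH:11][cH:2][n:1][n:6]1.CO/[CH:3]=[CH:7]/[N+](=O)[O-]>>CO[C@@H:3]1[C@H:2]2[CH:11]=[N:4][C@:9](C)([N:6]=[N:1]2)[C@H:7]1[N+](=O)[O-]`. As drawn, from left to right, this step is a Diels-Alder reaction of an azine with an alkene. Partner A is `C[c:9]1[n:4][cH:11][cH:2][n:1][n:6]1`, which bears N1, C2, N4, N6, C9 and C11, and partner B is `CO/[CH:3]=[CH:7]/[N+](=O)[O-]`, which bears C3 and C7.

The drawn structures already say a good deal. The ring of partner A has six atoms. C9 carries the methyl group and lies between N4 and N6, while C2 lies between N1 and C11, and these two carbons stand opposite each other. On partner B, C3 bears the methoxy group and C7 bears the nitro group. Two bonds form, C9-C7 and C2-C3. In the product, N6-N1 and N4-C11 are double bonds and C7-C3 is a single bond.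

The forecaster reasoned that C9 should be the most electron-poor carbon of the ring. It argued that the methoxy group would place electron density on C7. C9-C7 was therefore expected to develop first and to be the shorter of the two bonds at the transition state. The forecaster expected the nitro group on C7 and the methyl group on C9 to keep that unevenness moderate. C2-C3 was expected to lag as the weaker pairing of a ring carbon with the carbon that bears the methoxy group. The forecaster concluded that the two lengths should differ clearly at the saddle point.

On the cost of the step, the forecaster reasoned that the alkene would be a stabilised partner. It argued that giving up the intact ring would raise the cost, and that pyramidalising C9 beside the methyl group would raise it further. The forecaster judged that these costs would set the height of the barrier. It pictured the alkene carbons as only partly pyramidalised at the transition state and the ring as only partly altered, which should place that structure centrally.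

The calculation locates a saddle point with a single imaginary frequency of 567i cm-1, and the path runs in one stage. The optimised structure has C9-C7 at 2.05 Å at the transition state. The forecast of 2.22 Å for C9-C7 was 0.17 Å too long. The other new bond appears in the same structure as C2-C3 at 2.06 Å. The forecast of 2.60 Å for C2-C3 was 0.54 Å too long. The two lengths, which were expected to differ clearly, thus lie closer together than forecast. In the imaginary mode itself the stretching is shared between these two bonds: of the stretching of the two forming bonds in the imaginary mode, C9-C7 makes up 50%.

How far the bonds have come needs a measure, and by bond order is meant the Wiberg bond order in the IAO basis, by charge the IAO charge, at B3LYP-D3(BJ)/def2-SVP. The saddle point carries a bond order of 0.46 for C9-C7 at the transition state and a bond order of 0.44 for C2-C3. Within the ring of partner A the computed structure shows a bond order of 1.68 for N6-N1 and a bond order of 1.65 for N4-C11, and the alkene link of partner B stands at a bond order of 1.24 for C7-C3. At the transition state, C9-C7 and C2-C3 are about equally far along, and the two forming bonds have made 49% of their change in bond order on average at the transition state. The blind forecast that the transition state would be central holds: this is a central transition state.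

The orbitals of the separate partners come next: the gap from the HOMO of partner B to the LUMO of partner A at B3LYP-D3(BJ)/def2-SVP, 5.5 eV, is larger than the gap from the HOMO of partner A to the LUMO of partner B at B3LYP-D3(BJ)/def2-SVP, 4.3 eV.

Turning to the energies, here the level is ωB97M-V/def2-TZVP//B3LYP-D3(BJ)/def2-SVP in the gas phase, energies are told in electronic energy and a barrier is measured from the separated molecules, save where something else is named. The two sides of the step are separated by a -10.9 kcal/mol reaction energy in electronic energy between the separate, relaxed molecules of the two sides at ωB97M-V/def2-TZVP//B3LYP-D3(BJ)/def2-SVP in the gas phase. The saddle point can also be split into the cost of deforming each partner and the attraction between them, and the 30.2 kcal/mol of electronic energy to distort partner A, the 20.2 kcal/mol of electronic energy to distort partner B and the electronic interaction energy of -29.4 kcal/mol between them add up to the barrier of 21.0 kcal/mol in electronic energy above the separated molecules at B3LYP-D3(BJ)/def2-SVP in the gas phase. For the height itself, one set of structures, the saddle point and the minima on both sides as optimised at B3LYP-D3(BJ)/def2-SVP, gives a barrier in electronic energy above the separated molecules in the gas phase of 21.0 kcal/mol at B3LYP-D3(BJ)/def2-SVP, 21.0 kcal/mol at B3LYP-D3(BJ)/6-31G(d), 16.8 kcal/mol at PBE0-D3(BJ)/def2-SVP, 25.4 kcal/mol at ωB97X-D/6-311+G(d,p) and 24.8 kcal/mol at ωB97M-V/def2-TZVP. The blind forecast of 24.0 kcal/mol for the barrier in electronic energy above the separated molecules at ωB97M-V/def2-TZVP//B3LYP-D3(BJ)/def2-SVP in the gas phase was 0.8 kcal/mol too low, which counts as a hit.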